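Start with what is on the page. The azide `COC(=O)[N:7]=[N+:6]=[N-:9]` has a methyl ester group on N7, and its other end is the bare N9. It meets the alkene `CNC(=O)[CH:8]=[CH2:2]` in one member and the alkene `C[CH:8]=[CH2:2]` in the other. Drawn for the methylcarbamoyl member, the reaction is `COC(=O)[N:7]=[N+:6]=[N-:9].CNC(=O)[CH:8]=[CH2:2]>>CNC(=O)[C@@H:8]1[N:9]=[N:6][N:7](C(=O)OC)[CH2:2]1`. In both members N7 bonds to C2, the unsubstituted methylene end, and N9 bonds to C8, the carbon that carries the group that varies. The double bond C2-C8 drops to a single bond, and so does N7-N6. The one change is the group on C8: methylcarbamoyl in one member, methyl in the other. It sits directly on an atom that takes up a new bond.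

The forecaster reasoned that the ester on N7 would pull down the azide's frontier orbitals. It thought such an azide would want an electron-rich alkene partner. The methyl group on C8 should help that pairing slightly, with no conjugation to give up. The forecaster argued that the amide carbonyl would drain electron density from the double bond and weaken that same interaction. It expected the lost conjugation with the carbonyl to add a further cost on the way to the transition state. The forecaster concluded that the methyl member would have the lower barrier, and it guessed a definite size for the gap.

The setting, unless another is named: electronic energy, ωB97M-V/def2-TZVP//B3LYP-D3(BJ)/def2-SVP, the gas phase, with a barrier measured from the separated molecules. The blind forecast that the methyl member would have the lower barrier does not hold: the barrier in electronic energy above the separated molecules at ωB97M-V/def2-TZVP//B3LYP-D3(BJ)/def2-SVP in the gas phase for the methyl member, 21.1 kcal/mol, is higher than that for the methylcarbamoyl member, 17.6 kcal/mol. On the size of that gap, the blind forecast of 3.0 kcal/mol for the gap by which the methyl member would lie below the other, both barriers taken in electronic energy above the separated molecules at ωB97M-V/def2-TZVP//B3LYP-D3(BJ)/def2-SVP in the gas phase, came out 6.5 kcal/mol too large. With the methylcarbamoyl group on C8 in place of methyl, the barrier in electronic energy above the separated molecules at ωB97M-V/def2-TZVP//B3LYP-D3(BJ)/def2-SVP in the gas phase of the methylcarbamoyl member lies 3.5 kcal/mol below that of the methyl member.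

Now the transition states, atom by atom. Charges are IAO charges and bond orders are Wiberg bond orders in the IAO basis, at B3LYP-D3(BJ)/def2-SVP. The varied group stands on C8. Start with N9-C8, the new bond at that carbon. At its carbon end, the charge on C8 at the transition state of the methyl member, -0.12 e, is more positive than that at the transition state of the methylcarbamoyl member, -0.22 e. The other new bond is N7-C2, and at its carbon end the charge on C2 at the transition state of the methylcarbamoyl member, -0.19 e, is more positive than that at the transition state of the methyl member, -0.22 e. Side by side, N7-C2 and N9-C8 are about equally far along at the transition state of the methylcarbamoyl member. Beyond those two carbons, the two members are about the same in the mean share of their change in bond order that the two forming bonds have made, the charge on N7, the charge on N9 and the synchronicity, all at the transition state. On position along the path, the transition state is early in both members.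

The step ends in the rings `CNC(=O)[C@H]1CN(C(=O)OC)N=N1` and `COC(=O)N1C[C@@H](C)N=N1`, each with five ring atoms. For these two products, the reaction energy in electronic energy between the separate, relaxed molecules of the two sides at ωB97M-V/def2-TZVP//B3LYP-D3(BJ)/def2-SVP in the gas phase for the methyl member, -32.2 kcal/mol, and that for the methylcarbamoyl member, -32.6 kcal/mol, are about the same. One further pair of barriers remains to be read: the barrier in electronic energy above the separated molecules at B3LYP-D3(BJ)/def2-SVP in the gas phase for the methyl member, 13.9 kcal/mol, is higher than that for the methylcarbamoyl member, 10.6 kcal/mol.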